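I begin at the reactant end of the path, with the left-hand structure as drawn. The whole step is `CC(C)C[C:4](/[CH:5]=[CH:3]\[O:9][C:8](C)=O)=[O:6]>>CC(C)C/[C:4](=[CH:5]/[CH:3]=[O:9])[O:6][C:8](C)=O`. The step drawn here, read from left to right, is a 1,5-shift of an acyl group between the two oxygens of an enol ester of a 1,3-dicarbonyl compound.

I read the left side atom by atom. C4 is a ketone carbon: it holds O6 by a double bond, carries the isobutyl chain and is joined to C5. C5 and C3 share a carbon-carbon double bond. C3 carries O9, and O9 is the ester oxygen that holds C8. C8 is the carbonyl carbon of the acetyl group, with its methyl group and its own oxygen.

Now the right side. The acetyl group stands on O6. O9 is an aldehyde oxygen on C3. The carbon-carbon double bond now lies at C4-C5. C8 keeps its methyl group and its own oxygen on both sides.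

I commit to the bookkeeping. O6-C8 forms and O9-C8 breaks. C3-O9 rises to a double bond, and O6-C4 drops to a single bond. C4-C5 rises to a double bond, and C5-C3 drops to a single bond. So the acetyl group changes oxygen, and the chain of atoms from O6 to O9 swaps its single and double bonds.

What I still have to find: where the transition state lies, how it stands by the bond orders, and how high the climb goes. I fix my terms now. Read every energy as electronic energy at B3LYP-D3(BJ)/def2-SVP in the gas phase unless the sentence names something else, and every barrier as measured from the minimum at the reactant end of the path. Bond orders are Wiberg bond orders in the IAO basis.

I put my eye on C8 and its two oxygens, O6 and O9: 23% of the way along the stretch of the path in which the bonds change the electronic energy at B3LYP-D3(BJ)/def2-SVP in the gas phase lies 5.2 kcal/mol above the minimum at the reactant end of the path; O6-C8 measures 2.14 Å (bond order 0.13), O9-C8 measures 1.45 Å (0.84).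

C8 is the atom I keep watching. Where does the transition state lie? The transition state is reached at 54% of the stretch of the path in which the bonds change. Is that early, central or late by the bond orders? The two forming and breaking bonds have made 50% of their change in bond order at the transition state, on average: by that measure (under 40% early, over 60% late) it is central; where it lies on the way, in per cent of the stretch, is another measure. How high is that transition state? The calculation finds a barrier above the minimum at the reactant end of the path, in electronic energy at B3LYP-D3(BJ)/def2-SVP in the gas phase that comes to 12.4 kcal/mol. Beside it stands a barrier above the minimum at the reactant end of the path, in electronic energy at ωB97M-V/def2-TZVP//B3LYP-D3(BJ)/def2-SVP in the gas phase that comes to 14.8 kcal/mol. The path has a single stage.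

I turn to O6 and O9 once more, each with C8: 74% of the way along the stretch of the path in which the bonds change the electronic energy at B3LYP-D3(BJ)/def2-SVP in the gas phase lies 8.0 kcal/mol above the minimum at the reactant end of the path; O6-C8 measures 1.52 Å (bond order 0.75), O9-C8 measures 2.01 Å (0.21).

From the point at 74% of that stretch the energy has 7.2 kcal/mol yet to fall to the minimum at the product end of the path. The calculation gives a reaction energy of 0.8 kcal/mol between the minima at the two ends of the path, in electronic energy at B3LYP-D3(BJ)/def2-SVP in the gas phase.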